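Start with what the forecaster could see, and what it could not. It saw the reactant `C[C:3](=[O:9])[N:8](O)[C:7](C)(C)C`, the product `C/C(=N\O)OC(C)(C)C`, and the list of bonds that change. It saw no length, no bond order and no energy from the calculation.

Read the structures yourself. In the reactant, N8 carries a hydroxyl group, the tert-butyl carbon C7 and the acyl carbon C3. In the product the tert-butyl group stands on O9. C7-N8 breaks and C7-O9 forms. On the drawing, C3-O9 drops to a single bond and C3-N8 rises to a double bond. Which atoms take part? C7, N8, C3 and O9, and at the transition state they form a ring of four atoms.

What did the forecaster make of this? The forecaster judged such a ring a poor geometry for the shift of a saturated carbon. It reasoned that a tertiary group should migrate with the character of a carbocation. The forecaster pictured the tert-butyl fragment about midway between N8 and O9, and it expected both partial bonds to be stretched and close to equal. The breaking bond should be slightly the longer of the two, in the forecaster's view. It thought that the fragment left behind could spread negative charge over several atoms, which should take something off the cost. The forecaster assumed that the gas phase would offer nothing to stabilise separated charge, and it expected the climb to be costly all the same. The saddle point should lie centrally along the path, the forecaster concluded.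

Now to the optimised saddle point, and the new bond comes up for inspection there. The structure has C7-O9 measuring 2.31 Å at the transition state, and the forecast of 2.20 Å for C7-O9 was 0.11 Å too short, which counts as a hit. And the bond that is given up? Here you find C7-N8 measuring 2.39 Å; on this distance, the forecast of 2.25 Å for C7-N8 was 0.14 Å too short, which counts as a hit.

How far have the two bonds come? A convention is needed for that: charges are IAO charges and bond orders are Wiberg bond orders in the IAO basis, at B3LYP-D3(BJ)/def2-SVP. By this count, C7-O9 has covered 32% of the way to its product bond order at the transition state, while C7-N8 has covered 73% of the way to its product bond order. For the pair as a whole, the two forming and breaking bonds have made 52% of their change in bond order on average. As for where the saddle point lies, the blind forecast that the transition state would be central holds: this is a central transition state.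

That leaves the height of the climb. You need to know how energies are quoted: unless something else is named, an energy here is an electronic energy at M06-2X/def2-TZVP on geometries from B3LYP-D3(BJ)/def2-SVP in the gas phase, and a barrier is counted from the minimum at the reactant end of the path. How high is it, then? Keeping the structures of the saddle point and of the minima on both sides as B3LYP-D3(BJ)/def2-SVP gave them, the barrier in electronic energy above the minimum at the reactant end of the path in the gas phase is 62.3 kcal/mol at B3LYP-D3(BJ)/def2-SVP, 65.6 kcal/mol at ωB97M-V/def2-TZVP and 69.0 kcal/mol at M06-2X/def2-TZVP. The blind forecast of 48.0 kcal/mol for the barrier in electronic energy above the minimum at the reactant end of the path at M06-2X/def2-TZVP//B3LYP-D3(BJ)/def2-SVP in the gas phase was 21.0 kcal/mol too low.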